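The forecaster could see the drawn reactant `C[C:8]#[C:2][CH2:1][C@H:6]1[CH2:5]N1`, the two drawn products `[CH2:1]=[C:2]=[CH:8]C` and `[CH:6]1=[CH:5]N1`, and the list of bonds that change. It could see no energy, no optimised geometry and no bond order. From the drawing alone the following is plain. The reactant carries a methyl-capped alkyne joined through the methylene carbon C1 to C6, a carbon of a three-membered ring that also holds a nitrogen atom and C5. C5 bears the hydrogen H5. In the step, C8-H5 forms, C5-H5 breaks and C1-C6 breaks. One fragment leaves as an allene, with C1-C2 rising to a double bond and C2-C8 dropping from a triple to a double bond. The other leaves as the three-membered ring, now with a double bond between its two carbon atoms. The reacting atoms make up a ring of six at the transition state.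

The forecaster reasoned that two features should make the step costly. It thought that handing a hydrogen to a linear alkyne carbon would be a poorer process than handing it to an alkene carbon. It argued that the unsaturated ring product would be a destabilised species, so that the step as a whole should be strongly uphill. From that energy balance the forecaster inferred a product-like saddle point. The hydrogen was expected to have passed the midpoint of its journey, with the old bond to C5 stretched and the new bond to C8 already fairly short. For the barrier the forecaster assumed an ordinary cost for a fragmentation of this type, which it thought should be raised for the alkyne carbon and for the ring product.

The geometry of the located saddle point comes first. At the receiving carbon the optimised structure has C8-H5 measuring 1.19 Å at the transition state, beside C8-H5 measuring 1.10 Å at the product end of the path. On this distance, the blind forecast of 1.35 Å for C8-H5 at the transition state came out 0.16 Å too long. At the giving carbon the calculation finds C5-H5 measuring 1.72 Å, beside C5-H5 measuring 1.09 Å at the reactant end of the path. The blind forecast of 1.40 Å for C5-H5 at the transition state came out 0.32 Å too short. The carbon-carbon bond between the two fragments appears as C1-C6 measuring 2.29 Å, against C1-C6 measuring 1.52 Å at the reactant end of the path.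

How far has each bond come in electronic terms? A convention is needed here: by bond order is meant the Wiberg bond order in the IAO basis, by charge the IAO charge, at B3LYP-D3(BJ)/def2-SVP. In the computed structure C8-H5 has made 75% of its change in bond order at the transition state, and C5-H5 has made 78% of its change in bond order. For the third bond, C1-C6 has made 72% of its change in bond order. The analysis adds that on average the three forming and breaking bonds stand at 75% of their change in bond order, with a synchronicity of 0.98 at the transition state. As to the position of the saddle point along the path, the blind forecast that the transition state would be late holds: the transition state is late.

The energies remain, and they too need a convention: barriers are counted from the minimum at the reactant end of the path; unless something else is named they are given in electronic energy, in the gas phase, at ωB97M-V/def2-TZVP//B3LYP-D3(BJ)/def2-SVP. Between its two ends the path shows a 64.7 kcal/mol reaction energy in electronic energy between the minima at the two ends of the path at ωB97M-V/def2-TZVP//B3LYP-D3(BJ)/def2-SVP in the gas phase. The climb to the saddle point comes out as an 88.5 kcal/mol barrier in electronic energy above the minimum at the reactant end of the path at ωB97M-V/def2-TZVP//B3LYP-D3(BJ)/def2-SVP in the gas phase. Set against that figure, the blind forecast of 61.0 kcal/mol for the barrier in electronic energy above the minimum at the reactant end of the path at ωB97M-V/def2-TZVP//B3LYP-D3(BJ)/def2-SVP in the gas phase came out 27.5 kcal/mol too low.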